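Which bonds have to be made and broken in `C[SiH:4](C)[CH2:1][C:8](c1cccc([N+](=O)[O-])c1)=[O:5]>>C[SiH:4](C)[O:5][C:8](c1cccc([N+](=O)[O-])c1)=[CH2:1]`? The step drawn here, read from left to right, is a 1,3-shift of a silyl group from carbon to oxygen. Si4-O5 forms and Si4-C1 breaks. C1-C8 rises to a double bond, and C8-O5 drops to a single bond. Four atoms carry these changes: Si4, C1, C8 and O5.

What is the reactant? It is a ketone, `C[SiH:4](C)[CH2:1][C:8](=[O:5])c1cccc([N+](=O)[O-])c1`, with a silyl group on the carbon next to its carbonyl. C8 is the carbonyl carbon, double-bonded to O5, and its two other neighbours are C1 and a benzene ring. That ring bears a nitro group meta to C8. No bond of the ring or of the nitro group changes in the step as drawn.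

What sits on the silicon? Si4 has four single bonds in the reactant: one to C1, two to methyl groups and one to a hydrogen. The two methyl groups and the hydrogen stand on Si4 on both sides of the arrow.

What sits at the other reacting atoms? C1 is a methylene carbon: it bears two hydrogens, and its remaining neighbours are Si4 and C8. O5 is bonded to C8 alone.

What is new in the product? The product `[CH2:1]=[C:8]([O:5][SiH:4](C)C)c1cccc([N+](=O)[O-])c1` is a silyl enol ether. O5 now links Si4 and C8, and C1, with its two hydrogens, is the methylene end of a carbon-carbon double bond to C8.

Gas phase, electronic energies, barriers from the reactant at its lowest located minimum; the geometries come from B3LYP-D3(BJ)/def2-SVP. The barrier of this step: 34.9 kcal/mol at B3LYP-D3(BJ)/def2-SVP; 30.9 kcal/mol at ωB97M-V/def2-TZVP; the move, -4.0 kcal/mol. Its class, 118 steps computed alike, has a median of -3.5 kcal/mol for that change, with eight of ten from -4.1 kcal/mol to -2.7 kcal/mol: this step lies inside that span. For a next step of this class computed alike: add the class's median to the barrier at B3LYP-D3(BJ)/def2-SVP and allow for 0.8 kcal/mol: in eight of ten or more of these steps the sum lay that near the barrier at ωB97M-V/def2-TZVP. On this step itself 34.9 kcal/mol with the median added gives 31.4 kcal/mol, 0.5 kcal/mol from the 30.9 kcal/mol at ωB97M-V/def2-TZVP: within that allowance; with nothing added the two barriers lie 4.0 kcal/mol apart; this step is itself among the 118 steps counted.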